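`N#[C:2]/[CH:3]=[CH:5]\[O:8]O`

Which bonds have to be made and broken among C2, C3, C5 and O8 in `N#[C:2]/[CH:3]=[CH:5]\[O:8]O>>[CH:3]#[CH:5].N#[C:2][O:8]O`?

In this step, as in every member of its class, a carbon-oxygen bond forms, a carbon-carbon bond breaks, a carbon-oxygen bond breaks and a carbon-carbon double bond becomes a triple bond; the members are steps that start from one molecule, all from a public data set and recomputed here. Membership goes by the changing bonds and by which of them share an atom, not by what else the molecule bears; the largest member has 10 non-hydrogen atoms.

What is the starting molecule? It has a chain of two alkene carbons, C3 and C5, joined by a double bond, and each bears one hydrogen. C3 carries the cyano group, whose carbon is C2, with its triple bond to nitrogen. C5 carries the hydroperoxy group through O8, and the outer oxygen of that group bears the hydrogen. As drawn, C2 and O8 stand on the same side of the C5-C3 double bond.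

Which change belongs to which atoms? O8-C2 forms, joining the oxygen on C5 to the cyano carbon on C3. C3-C2 breaks, which takes the cyano group off C3. C5-O8 breaks, which takes the hydroperoxy group off C5. C5-C3 becomes a triple bond.

How do the reacting atoms stand at the saddle point? C2, C3, C5 and O8 form a ring of four atoms there.

What comes out? Two molecules separate. One is ethyne, with its new triple bond and one hydrogen on each carbon. The other holds the new O8-C2 bond, which leaves the cyano group on the hydroperoxy oxygen.

B3LYP-D3(BJ)/def2-SVP for energies, geometries and harmonic frequencies alike, an ideal gas at 298.15 K and 1 atm; in this class one molecule passes through the saddle point, and barriers count from the minimum at the reactant end of the path. Three terms lead from the electronic barrier to the free energy of activation: zero-point energy, thermal enthalpy, and minus the temperature times the entropy, each as a change. This step has an electronic barrier of 98.1 kcal/mol; in free energy it stands at 95.6 kcal/mol: a correction of -2.5 kcal/mol. 78 steps of the class are counted: their median correction is -3.0 kcal/mol, and four of five run from -4.5 kcal/mol to -2.0 kcal/mol; this step's correction lies inside that range. With only the electronic barrier of a further step in hand: take off 3.0 kcal/mol, keep 1.5 kcal/mol as margin; at least four of five counted steps lay inside. Here: 98.1 kcal/mol less 3.0 kcal/mol leaves 95.1 kcal/mol, against 95.6 kcal/mol computed: 0.5 kcal/mol apart, inside the margin.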